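In `C[O:1][CH2:7][CH3:5]`, O1 carries a methyl group on one side and an ethyl chain on the other: C7 is the methylene carbon bonded to O1, and C5 is the terminal carbon of the chain, which holds H5. In `CC(O)[C:9]#[CH:8]`, C8 is the alkyne end and bears its own hydrogen, while C9 bears a carbon that has a hydroxyl group and a methyl group. Drawn as one step, the reaction is `C[O:1][CH2:7][CH3:5].CC(O)[C:9]#[CH:8]>>[CH2:5]=[CH2:7].CC(O)[C:9](=[CH2:8])[O:1]C`. Two bonds form, C8-H5 and C9-O1, and two break, C5-H5 and C7-O1. C7-C5 rises to a double bond in `[CH2:5]=[CH2:7]`, and C9-C8 stands as a double bond in `[CH2:8]=[C:9]([O:1]C)C(C)O`, where C9 now holds the methoxy group. H5 passes from C5 to C8, and the oxygen with its methyl group passes from C7 to C9. The saddle point and the minima on both sides were optimised at B3LYP-D3(BJ)/def2-SVP in gas phase, and at that saddle point the reacting atoms H5, C5, C7, O1, C9 and C8 form a ring of six atoms. Every other level below is a single point on those structures. How high does the barrier come out, what is the reaction energy, and how far do these numbers differ from one level to the next?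

Energies are given in electronic energy at B3LYP-D3(BJ)/def2-SVP in the gas phase, unless something else is named, and a barrier is counted from the separated molecules. The optimised structures give a 59.0 kcal/mol barrier in electronic energy above the separated molecules at B3LYP-D3(BJ)/def2-SVP in the gas phase. The step as a whole carries a reaction energy of -21.7 kcal/mol in electronic energy between the separate, relaxed molecules of the two sides at B3LYP-D3(BJ)/def2-SVP in the gas phase. The first single point yields a 67.2 kcal/mol barrier in electronic energy above the separated molecules at B3LYP/def2-SVP//B3LYP-D3(BJ)/def2-SVP in the gas phase. For the two sides, the same structures give a reaction energy of -19.8 kcal/mol in electronic energy between the separate, relaxed molecules of the two sides at B3LYP/def2-SVP//B3LYP-D3(BJ)/def2-SVP in the gas phase. Going from B3LYP-D3(BJ)/def2-SVP to B3LYP/def2-SVP//B3LYP-D3(BJ)/def2-SVP, in electronic energy in the gas phase, raises the barrier, counted from the separated molecules, by 8.1 kcal/mol. The second single point yields a 68.7 kcal/mol barrier in electronic energy above the separated molecules at M06-2X/def2-TZVP//B3LYP-D3(BJ)/def2-SVP in the gas phase. Its counterpart for the whole step is a reaction energy of -17.8 kcal/mol in electronic energy between the separate, relaxed molecules of the two sides at M06-2X/def2-TZVP//B3LYP-D3(BJ)/def2-SVP in the gas phase. Going from B3LYP-D3(BJ)/def2-SVP to M06-2X/def2-TZVP//B3LYP-D3(BJ)/def2-SVP, in electronic energy in the gas phase, raises the barrier, counted from the separated molecules, by 9.6 kcal/mol. The third single point yields a 66.3 kcal/mol barrier in electronic energy above the separated molecules at ωB97M-V/def2-TZVP//B3LYP-D3(BJ)/def2-SVP in the gas phase. The whole step then carries a reaction energy of -18.8 kcal/mol in electronic energy between the separate, relaxed molecules of the two sides at ωB97M-V/def2-TZVP//B3LYP-D3(BJ)/def2-SVP in the gas phase. Going from B3LYP-D3(BJ)/def2-SVP to ωB97M-V/def2-TZVP//B3LYP-D3(BJ)/def2-SVP, in electronic energy in the gas phase, raises the barrier, counted from the separated molecules, by 7.3 kcal/mol.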